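Which bonds have to be made and broken in `C[C:9](C)=[O+:7][O-:2].c1cc(C[NH2:5])co1>>C[C:9](C)([O:7][OH:2])[NH:5]Cc1ccoc1`? As drawn, from left to right, this step is an addition of an N-H bond across a carbonyl oxide. C9-N5 and O2-H5 are the two new bonds on the product side, and N5-H5 is the one bond gone from the reactant side.

What is each molecule on the left? The carbonyl oxide is a chain of three heavy atoms: C9 is doubly bonded to O7, which carries a formal positive charge, and O7 is singly bonded to the terminal O2, which carries a formal negative charge. Two methyl groups stand on C9. The partner is a primary amine: N5 bears two hydrogens, H5 among them, and a methylene group, which links it to a furan ring at a carbon not bonded to the ring oxygen.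

What stands on the right? A single molecule, with no formal charge on O7 or O2. C9-O7 drops to a single bond, and C9 is a saturated carbon.

Where does H5 end up? On the terminal oxygen O2, and the chain from C9 through O7 ends in a hydroperoxide group.

What is left at N5? One hydrogen: N5 is a secondary amine nitrogen between C9 and the methylene group.

The geometries, the harmonic frequencies and the energies all come from one level, B3LYP-D3(BJ)/def2-SVP in the gas phase; in this class two molecules become one; a reaction energy here is the product side's energy less the reactant side's, taken between the separate, relaxed molecules of the two sides; for the free energies every species is an ideal gas at 1 atm and 298.15 K; the entropy term is minus the temperature times the change of entropy, product side less reactant side, a plus sign for entropy lost. A correction of +16.0 kcal/mol leads from this step's reaction energy of -43.6 kcal/mol in electronic energy to -27.6 kcal/mol in free energy. By itself the entropy term is +13.2 kcal/mol: of two molecules' translation and rotation only one molecule's is left in the product; the rest of the correction, +2.8 kcal/mol, is zero-point energy and thermal enthalpy. Class aside, over 30,148 computed steps in which two molecules become one, none larger than 28 non-hydrogen atoms, the median of the corrections is +18.1 kcal/mol and four in five fall between +16.0 kcal/mol and +19.8 kcal/mol; so the rule by the count of molecules reads, for a step of no known class: its electronic reaction energy plus 18.1 kcal/mol, with 2.1 kcal/mol as the margin. That margin comes from the classes counted, most of them cycloadditions, and does not hold for every class: many steps that join two molecules add only about 15 kcal/mol. Taken by itself, this class has 41 counted steps with a median correction of +15.8 kcal/mol, and +13.9 kcal/mol to +17.2 kcal/mol holds four in five; this step's own correction lies inside that range. The class's own rule puts the reaction energy in free energy of a further step of the class at its electronic reaction energy plus 15.8 kcal/mol, margin 1.9 kcal/mol, the greatest distance from the median inside that range; at least four in five of the counted steps lie within it; what the margin covers is the correction's spread, not the error of a reaction energy. Here the rule by the count of molecules yields -25.5 kcal/mol and the calculation -27.6 kcal/mol: a gap of 2.1 kcal/mol, inside that rule's margin of 2.1 kcal/mol. The class's rule, worked likewise: -43.6 kcal/mol plus 15.8 kcal/mol gives -27.8 kcal/mol, and that lies 0.2 kcal/mol from the computed -27.6 kcal/mol, inside the class's margin of 1.9 kcal/mol; on this step the class's rule is the closer of the two.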